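In `O=[C:5]([CH:6]=[N+:9]=[N-:1])[CH2:7]Cc1cc(F)cc(F)c1>>[N:1]#[N:9].O=[C:5]=[CH:6][CH2:7]Cc1cc(F)cc(F)c1`, the bond C7-C6 has to be made, while C7-C5 and C6-N9 have to be broken. The step drawn here, read from left to right, is a Wolff rearrangement.

The left side holds one molecule, `[N-:1]=[N+:9]=[CH:6][C:5](=O)[CH2:7]Cc1cc(F)cc(F)c1`, a diazo ketone. Its carbonyl carbon C5 carries a double bond to oxygen and has two carbon neighbours, C6 and C7. C6 bears one hydrogen and the diazo group, in which N9 is drawn with a formal positive charge and the terminal N1 with a formal negative charge. C7 is a methylene carbon; it is joined through a second methylene group to a six-membered benzene ring with two fluorine atoms, each meta to the chain.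

The right side holds two molecules, and neither is drawn with a formal charge. One is dinitrogen, `[N:1]#[N:9]`, which consists of N1 and N9; N9-N1 rises to a triple bond. The other is the ketene `O=[C:5]=[CH:6][CH2:7]Cc1cc(F)cc(F)c1`. In it, C5-C6 rises to a double bond, and C5 stands between the oxygen and C6 with a double bond to each. C5 has no other neighbour in the ketene. C6 bears its one hydrogen and C7, which has passed from C5 to C6 and brings the methylene group and the fluorinated ring with it.

One set of geometries, optimised at B3LYP-D3(BJ)/def2-SVP, serves both levels; all energies are electronic energies in the gas phase; by reaction energy is meant the difference between the separate, relaxed molecules of the two sides. At B3LYP/def2-SVP this step's reaction energy is -23.0 kcal/mol; at B3LYP-D3(BJ)/def2-SVP it is -20.7 kcal/mol; the shift is +2.3 kcal/mol. Over 110 counted steps of this class, the shift has a median of +3.0 kcal/mol, eight of ten from +2.1 kcal/mol to +3.8 kcal/mol; this step is among those counted and lies inside that span. Given a further step of the class, the estimate of the reaction energy at B3LYP-D3(BJ)/def2-SVP is the value at B3LYP/def2-SVP plus 3.0 kcal/mol; 0.9 kcal/mol is the margin, that span's farthest reach from its median; such a margin covers the move from one level to the other and says nothing of the error left at the second. Worked on this step, -23.0 kcal/mol plus 3.0 kcal/mol makes -20.0 kcal/mol; the value computed at B3LYP-D3(BJ)/def2-SVP is -20.7 kcal/mol; the difference, 0.7 kcal/mol, is inside the margin. B3LYP-D3(BJ)/def2-SVP puts this step's reaction energy too high: on the same geometries ωB97M-V/def2-TZVP gives -31.8 kcal/mol.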